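`C=C/[CH:1]=[CH:9]\[CH:2]=[CH:3]/[CH2:5]C(F)(F)F>>C=C[CH2:1]/[CH:9]=[CH:2]\[CH:3]=[CH:5]\C(F)(F)F`

`C=C/[CH:1]=[CH:9]\[CH:2]=[CH:3]/[CH2:5]OC(C)(C)C>>C=C[CH2:1]/[CH:9]=[CH:2]\[CH:3]=[CH:5]\OC(C)(C)C`

As drawn, from left to right, either reaction is a [1,5]-sigmatropic hydrogen shift.

The same carbon skeleton and the same hydrogen transfer run through the trifluoromethyl member and the tert-butoxy member. Each reactant is an open chain of seven carbon atoms with three double bonds in alternation. A terminal vinyl group is attached to C1, double bonds join C1 to C9 and C2 to C3, and a single bond joins C9 to C2. C3 is bonded to C5, a saturated carbon that carries H5, a second hydrogen and the varied group. In both reactions H5 passes from C5 to C1: H5-C5 breaks and H5-C1 forms. In the same step, C3-C2 drops to a single bond, C9-C1 drops to a single bond, C5-C3 rises to a double bond and C2-C9 rises to a double bond. The one change between the members is the group on C5: a trifluoromethyl group, bonded through its carbon, or a tert-butoxy group, bonded through its oxygen. This group sits directly on a reacting atom, the carbon that gives up H5. Each product is an open chain in which C1 is saturated, bearing the former H5, a second hydrogen and the vinyl group. Its double bonds join C9 to C2 and C3 to C5, and the varied group stands on the doubly bonded C5.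

The zero of both barriers is the reactant at its lowest located minimum; the numbers compared are barriers at B3LYP-D3(BJ)/def2-SVP in the gas phase; at 1.0 kcal/mol or less a gap counts as too close to call; both kinds of energy rest on the geometries computed at B3LYP-D3(BJ)/def2-SVP, and the harmonic frequencies are computed there too; a zero-point-corrected energy holds the electronic energy and the zero-point energy of the harmonic vibrations.

For the trifluoromethyl member the barrier in electronic energy is 40.3 kcal/mol, for the tert-butoxy member it is 33.3 kcal/mol, a gap of 7.0 kcal/mol with the tert-butoxy member as the lower.

In the zero-point-corrected energy the barrier is 36.8 kcal/mol for the trifluoromethyl member and 29.8 kcal/mol for the tert-butoxy member: the two lie 7.0 kcal/mol apart, and the tert-butoxy member has the lower barrier.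

From electronic energy to the zero-point-corrected energy the trifluoromethyl member's barrier moves by -3.5 kcal/mol and the tert-butoxy member's by -3.5 kcal/mol; the gap, the tert-butoxy member's barrier less the trifluoromethyl member's, stays at -7.0 kcal/mol: unchanged to the tenth.

For the 146 pairs counted in this class, which 105 reactions make up, the sizes of the moves have these medians: 3.0 kcal/mol for a barrier, 0.1 kcal/mol for a gap; for eight of ten gaps the move is 0.2 kcal/mol or less; counted over the 58 pairs whose gap is called in electronic energy: the same order in the zero-point-corrected energy in 56, the other order in none, too close to call in 2; this pair is one of those counted.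

If a further pair of this class is in question, take the gap in electronic energy as the estimate of the gap in the zero-point-corrected energy, usually to within 0.2 kcal/mol; a barrier by itself moves by 3.0 kcal/mol in the median, at least twice as far as a gap (0.1 kcal/mol); these numbers leave aside how near the harmonic treatment comes to the truth.

This pair's gap moves by 0.0 kcal/mol, within the allowance of 0.2 kcal/mol; and the order stands: the lower barrier is the tert-butoxy member's in electronic energy and in the zero-point-corrected energy.

How often such an estimate holds was counted on some computed cases of the class; for further cases it may hold less often.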